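`O=C[C@@H:6]1[CH:5]=[CH:8][O:9]1`

A: In the drawn reactant a formyl group sits on C6, and C6 carries one hydrogen besides. C6 is bonded to the ring oxygen O9 and to C5. The ring has four atoms, C6, C5, C8 and O9, with a double bond between C5 and C8.

B: And the other side of the arrow?

A: The whole step reads `O=C[C@@H:6]1[CH:5]=[CH:8][O:9]1>>O=C/[CH:6]=[CH:5]/[CH:8]=[O:9]`. The right side is an open chain, with a formyl group at each end of a carbon-carbon double bond.

B: Which bonds have to change to get there?

A: O9-C6 breaks. C5-C6 rises to a double bond, O9-C8 rises to a double bond, and C8-C5 drops to a single bond. The step drawn here, read from left to right, is a four-electron ring opening of a 2H-oxete.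

B: Where do the structures come from?

A: The saddle point and the minima on both sides were optimised at B3LYP-D3(BJ)/def2-SVP, and every other level is a single point on those structures. In the transition state, a carbonyl group is turned s-cis to the reacting double bond beside it.

B: Then what stays open? How high is the barrier at the level of the geometry, what do the other levels give for this same saddle point, and how far apart do they lie?

A: Start with the convention: energies are given in electronic energy at B3LYP-D3(BJ)/def2-SVP in the gas phase, unless something else is named, and a barrier is counted from the reactant at its lowest located minimum. For this ring opening the calculation finds a barrier in electronic energy above the reactant at its lowest located minimum at B3LYP-D3(BJ)/def2-SVP in the gas phase that comes to 27.0 kcal/mol.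

B: And the single points?

A: The first of them gives a barrier in electronic energy above the reactant at its lowest located minimum at PBE0-D3(BJ)/def2-SVP//B3LYP-D3(BJ)/def2-SVP in the gas phase that comes to 31.0 kcal/mol. Next comes a barrier in electronic energy above the reactant at its lowest located minimum at ωB97M-V/def2-TZVP//B3LYP-D3(BJ)/def2-SVP in the gas phase that comes to 31.1 kcal/mol. The remaining one yields a barrier in electronic energy above the reactant at its lowest located minimum at ωB97X-D/6-311+G(d,p)//B3LYP-D3(BJ)/def2-SVP in the gas phase that comes to 30.9 kcal/mol.

B: Now the energy of the whole step?

A: On the geometry's own terms the step has a reaction energy in electronic energy between the separate, relaxed molecules of the two sides at B3LYP-D3(BJ)/def2-SVP in the gas phase that comes to -31.4 kcal/mol. The first single point supplies a reaction energy in electronic energy between the separate, relaxed molecules of the two sides at PBE0-D3(BJ)/def2-SVP//B3LYP-D3(BJ)/def2-SVP in the gas phase that comes to -26.4 kcal/mol. Next stands a reaction energy in electronic energy between the separate, relaxed molecules of the two sides at ωB97M-V/def2-TZVP//B3LYP-D3(BJ)/def2-SVP in the gas phase that comes to -26.7 kcal/mol. The remaining one brings a reaction energy in electronic energy between the separate, relaxed molecules of the two sides at ωB97X-D/6-311+G(d,p)//B3LYP-D3(BJ)/def2-SVP in the gas phase that comes to -28.4 kcal/mol.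

B: Back to the saddle point. How far does each single point lie from the barrier we started with?

A: Going from B3LYP-D3(BJ)/def2-SVP to PBE0-D3(BJ)/def2-SVP//B3LYP-D3(BJ)/def2-SVP, in electronic energy in the gas phase, raises the barrier, counted from the reactant at its lowest located minimum, by 4.0 kcal/mol.

B: The next one?

A: Going from B3LYP-D3(BJ)/def2-SVP to ωB97M-V/def2-TZVP//B3LYP-D3(BJ)/def2-SVP, in electronic energy in the gas phase, raises the barrier, counted from the reactant at its lowest located minimum, by 4.0 kcal/mol.

B: And the remaining one?

A: Going from B3LYP-D3(BJ)/def2-SVP to ωB97X-D/6-311+G(d,p)//B3LYP-D3(BJ)/def2-SVP, in electronic energy in the gas phase, raises the barrier, counted from the reactant at its lowest located minimum, by 3.9 kcal/mol.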